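The forecaster thought of charges in the gas phase on seeing these structures. Here they are on our board: `CC(C)(C)O[C@:11](Oc1ccccc1)([N@H+:10]1[C@H](C(=O)N2[C@H](C#N)C[C@@H]3C[C@@H]32)C[C@@H]2C[C@@H]21)[O-:7].[O:8]=[c:3]1cccc[nH:9]1>>[C@H]12[C@@H](C2)C[C@H](N1C(=O)[C@H]1[N:10]([C@@H]2[C@@H](C2)C1)[C@@:11](OC(C)(C)C)([OH:7])Oc1ccccc1)C#N.c1cc[c:3]([n:9]c1)[OH:8]`.

Let us read them slowly. In the substrate, C11 carries four groups: a tert-butoxy oxygen, a phenoxy oxygen, O7 with a formal negative charge, and N10 with a formal positive charge and H10. The pyridone ring has six members. In the pyridone, the ring nitrogen N9 bears H9 and C3 bears O8. Two hydrogens change partners: H10 leaves the substrate for the pyridone, and H9 leaves the pyridone for the substrate. So two bonds form, O7-H9 and H10-O8, and two break, N10-H10 and N9-H9. In kind, the step is a proton relay by way of 2-pyridone which converts a zwitterionic tetrahedral adduct into the neutral form.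

The forecaster reasoned that nothing screened an alkoxide next to an ammonium centre in the gas phase. The forecaster expected collapse of that charge separation to release much energy even after paying for the tautomer change. It judged the partners to be preorganised and expected little loss of entropy. The forecaster thought that only hydrogen motion and a slight tightening of the ring were required. From these points the forecaster inferred a free energy barrier. The forecaster argued that so exergonic a step should have an early transition state. It reasoned that the strong basicity of O7 should drive the transfer of H9. The forecaster pictured N9-H9 stretched moderately beyond its normal length. O7-H9 was expected to be slightly longer than N9-H9 at that transition state.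

Now we turn to the calculation. Behind the geometries and energies stands a neural network potential, OrbMol v2. For everything that comes next, barriers count from the minimum at the start of the path, as gas-phase free energy (298 K, 1 atm, Grimme's treatment of low modes); at the reactant end the molecules lie together as one complex.

How high is the climb? On the board goes a barrier that comes to 2.9 kcal/mol. The blind guess of 3.0 kcal/mol for the barrier turned out 0.1 kcal/mol too high. Next to it we write a -2.0 kcal/mol reaction energy between the two end minima, where the products lie together as one complex. One arrangement and conformer of the partners was followed, and a lower one is not ruled out.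

Now the geometry, and we take the two hydrogens one at a time. For H10 on the ammonium side we note N10-H10 measuring 1.05 Å in the path's first minimum and an N10-H10 distance of 1.35 Å at the transition state. On the O8 side of the same hydrogen we have H10-O8 of length 1.17 Å at the transition state and an H10-O8 distance of 0.99 Å at the product end of the path.

We want bond orders as well, and the bond orders are Wiberg's, taken from GFN2-xTB. Around H10 the saddle point has an N10-H10 bond order of 0.37 at the saddle and an H10-O8 bond order of 0.49. Around H9 we read an N9-H9 bond order of 0.62 and an O7-H9 bond order of 0.26. Two bonds to oxygen also belong on the board, with a C11-O7 bond order of 1.19 and an O8-C3 bond order of 1.33.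

That leaves the lengths around H9. At the pyridone nitrogen the calculation returns N9-H9 at 1.04 Å at the reactant end of the path and an N9-H9 distance of 1.14 Å at the transition state. The guess of 1.20 Å for N9-H9 proved 0.06 Å too long. Set beside the ammonium side of H10, N9-H9 at the saddle, 1.14 Å, is shorter than N10-H10, 1.35 Å. Over at O7 we write an O7-H9 distance of 1.00 Å at the product end of the path and an O7-H9 distance of 1.37 Å in the transition structure. The forecast of 1.31 Å for O7-H9 turned out 0.06 Å too short. The potential was trained to match ωB97M-V/def2-TZVPD. The energy of the saddle point was lowered by three tenths of a kcal/mol, a shift fitted to DFT on steps of this kind.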